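How high is the barrier of this ring-forming step, and how far does it differ from one setting to another?

Begin with the ring of six reacting atoms at the saddle point, which you can trace in the reaction as drawn: `CC[C:8](=[CH2:3])[CH:5]=[O:6].C1C[CH:9]=[CH:4]1>>CC[C:8]1=[CH:5][O:6][C@@H:9]2CC[C@@H:4]2[CH2:3]1`. Walk round it: C3, C4, C9, O6, C5, C8, and back to C3.

On the left stand two molecules. In the first, C8 carries an ethyl group, a methylene end C3 joined to it by a double bond, and the aldehyde carbon C5, which has a double bond to O6. Read along the chain and you meet four atoms in a row, O6, C5, C8 and C3, with a double bond at each end and a single bond between C8 and C5. The second molecule is a four-membered ring with one double bond, C4-C9, and two methylene groups completing the ring.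

Now ask what must happen to get from left to right. On the right, C3 is joined to C4, and O6 is joined to C9. Neither link exists on the left: C3-C4 forms, and O6-C9 forms. Then count the double bonds: three on the left, one on the right. The one that remains stands between C8 and C5, where the left side has a single bond. The product carries a six-membered ring with O6 in it and the ethyl group on C8, and that ring shares the C4-C9 bond with the four-membered ring from the second molecule. All these bond changes belong to the same step, whose saddle point is endo.

No structure was relaxed in a solvent: each number there rests on single points at the gas-phase geometries and is set against the gas phase; energies are electronic, at B3LYP-D3(BJ)/def2-SVP, the barrier counted from the complex of the two partners; 0.5 kcal/mol or less counts as about the same.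

For this endo saddle point the calculation finds a barrier of 17.9 kcal/mol in the gas phase.

For acetonitrile, the conductor-like model raises the barrier by 0.2 kcal/mol; SMD raises it by 0.5 kcal/mol: both count as about the same as in the gas phase.

For toluene, the conductor-like model raises the barrier by 0.1 kcal/mol; SMD raises it by 0.3 kcal/mol: both count as about the same as in the gas phase.

Between the two solvents in the conductor-like model the barrier differs by 0.1 kcal/mol, which counts as about the same.

Charges are IAO charges.

The labelled atoms are the six of the ring as drawn, C3, C4, C5, O6, C8 and C9: C3-C4 forms, O6-C9 forms, C8-C5 rises to a double bond, C3-C8 drops to a single bond, C5-O6 drops to a single bond, and C4-C9 drops to a single bond.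

The labelled atoms bear 0.14 e less charge, whatever its sign, at the transition state than at the reactant end of the path.

Of every 100 steps computed alike whose labelled atoms bear over 0.10 e less charge, signs aside, at the transition state, acetonitrile in the conductor-like model lowers the barrier in 31, leaves it about the same in 36 and raises it in 33: this step is one of the 36 with about the same barrier; in SMD acetonitrile leaves this step's barrier about the same.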